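What sits on the reacting atoms in `CC[S:6]([CH2:9][CH3:5])=[N:4]C(=O)c1ccc(Cl)cc1>>[CH2:5]=[CH2:9].CC[S:6][NH:4]C(=O)c1ccc(Cl)cc1`? Sulfur S6 carries two ethyl groups and a double bond to N4. N4 carries a benzoyl group through its carbonyl carbon, and the benzene ring of that group has chlorine para to the carbonyl. One of the two ethyl groups is the reacting one: its methylene carbon C9 is bonded to S6, and its methyl carbon C5 bears H5.

As drawn, from left to right, this step is a syn elimination of a sulfilimine over five centres, the nitrogen taking the beta hydrogen, giving an alkene and a sulfenamide.

Which molecules stand on each side? The one molecule on the reactant side is the sulfilimine `CC[S:6]([CH2:9][CH3:5])=[N:4]C(=O)c1ccc(Cl)cc1`. The product side has two molecules. One is ethene, `[CH2:5]=[CH2:9]`, built from C5 and C9, each with two hydrogens. The other is the sulfenamide `CC[S:6][NH:4]C(=O)c1ccc(Cl)cc1`, in which S6 bears one ethyl group and a single bond to N4, while N4 bears the former H5 and the chlorobenzoyl group.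

Which bonds are gone, and which are new? H5-C5 breaks, and so does C9-S6. H5-N4 is the new bond, as H5 passes from C5 to N4. C5-C9 rises to a double bond. The link between sulfur and nitrogen is drawn double in the reactant and single in the sulfenamide.

What else stands at the two carbons? C5 carries hydrogens beside C9, and C9 carries hydrogens beside C5 and S6; neither bears a further carbon group.

The energies are electronic, in the gas phase; the geometries come from B3LYP-D3(BJ)/def2-SVP and stay the same at both levels; a reaction energy is the difference between the separate, relaxed molecules of the two sides. At B3LYP-D3(BJ)/def2-SVP this step's reaction energy is 2.6 kcal/mol; at ωB97M-V/def2-TZVP it is 6.6 kcal/mol, a shift of +4.0 kcal/mol. Over 95 counted steps of this class, the same change of level shifts the reaction energy by +4.6 kcal/mol in the median, by +3.8 kcal/mol to +5.8 kcal/mol in eight of ten; among those counted, this step lies inside that span. With a further step of this class in hand, the estimate of the reaction energy at ωB97M-V/def2-TZVP is the value at B3LYP-D3(BJ)/def2-SVP plus 4.6 kcal/mol, allowing 1.2 kcal/mol, as far as that span reaches from the median; such a margin covers the move from one level to the other and says nothing of the error left at the second. This step by the rule: 2.6 kcal/mol plus 4.6 kcal/mol comes to 7.2 kcal/mol; at ωB97M-V/def2-TZVP the calculation gives 6.6 kcal/mol; the difference, 0.6 kcal/mol, is inside the margin; the rule aside, 4.0 kcal/mol separates the value at B3LYP-D3(BJ)/def2-SVP from the value at ωB97M-V/def2-TZVP.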